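`C[C@H:2]1[CH:5]=[C:3](c2ncco2)[CH2:6][N:1]=[N:4]1`

I start with what is drawn. C2 carries a methyl group and one hydrogen. C6 is a plain methylene with two hydrogens and no other group. C3 sits next to C6 and carries the oxazole ring. C5 sits next to C2 and has only its hydrogen. C5 and C3 share the ring's carbon-carbon double bond, and N1 and N4 share a double bond across the other side. The ring has six members, four carbons and two nitrogens. C2 and C6 are the two carbons tied to nitrogen.

Here is the step as drawn: `C[C@H:2]1[CH:5]=[C:3](c2ncco2)[CH2:6][N:1]=[N:4]1>>C/[CH:2]=[CH:5]/[C:3](c1ncco1)=[CH2:6].[N:1]#[N:4]`.

The step drawn here, read from left to right, is a retro-Diels-Alder loss of dinitrogen from a 3,6-dihydropyridazine to a diene.

I read the changes off the two sides. C2-N4 breaks. C6-N1 breaks. C2-C5 rises to a double bond, and C3-C6 rises to a double bond. C5-C3 drops to a single bond. N1 and N4 leave as dinitrogen, with a triple bond between them. On the right, the oxazole ring stays on C3, the methyl group stays on C2, and C6 is now a methylene end.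

Before any number, I take the forecast made from these structures alone. The forecaster reasoned that six electrons would move in a closed loop. The path should then run through a single transition state with no intermediate.

The two breaking bonds would not be equivalent. The forecaster argued that the methyl group on C2 would stabilize the radical or cationic character in the stretching bond. C6 would get help only from the oxazole ring on its neighbour C3. The forecaster judged that a group on the breaking carbon should matter more than one next to it. So C2-N4 should lengthen ahead of C6-N1.

The forecaster thought the release of dinitrogen would pull the transition state before the midpoint of the bond breaking. The ring would have to distort considerably to let the nitrogen go, so the forecaster judged the transition state to be central. The forecaster thought the loss of dinitrogen would be feasible but would not happen by itself.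

Now I turn to the calculation. Energies are given in electronic energy at B3LYP-D3(BJ)/def2-SVP in the gas phase, unless something else is named, and a barrier is counted from the minimum at the reactant end of the path. The bond orders are of Wiberg's kind, in the IAO basis.

I walk the path from the reactant end. Where do the atoms stand near the start of the stretch? At 1% of the stretch of the path in which the bonds change the electronic energy at B3LYP-D3(BJ)/def2-SVP in the gas phase is 2.5 kcal/mol above the minimum at the reactant end of the path, with C2-N4 at 1.60 Å (bond order 0.86), C6-N1 at 1.54 Å (0.91).

Next comes the top of the climb. How high is it? The calculation finds an 8.3 kcal/mol barrier in electronic energy above the minimum at the reactant end of the path at B3LYP-D3(BJ)/def2-SVP in the gas phase. Beside it stands an 11.7 kcal/mol barrier in electronic energy above the minimum at the reactant end of the path at ωB97M-V/def2-TZVP//B3LYP-D3(BJ)/def2-SVP in the gas phase. On the height of that barrier, the blind forecast of 32.0 kcal/mol for the barrier in electronic energy above the minimum at the reactant end of the path at B3LYP-D3(BJ)/def2-SVP in the gas phase lies 23.7 kcal/mol over the calculated value.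

I fix that and move on. Where on the path is the top? The transition state comes at 28% of the stretch of the path in which the bonds change. The blind forecast that the transition state would be central does not hold: judged by how far the bond changes have come, the transition state is early.

Now the two breaking bonds. Do they change together or one after the other? I take each in turn. C2-N4 reaches half of its change at 32% of the stretch of the path in which the bonds change. C6-N1 reaches half of its change at 40% of that stretch. Turning to the sequence, the blind forecast that C2-N4 would change before C6-N1 along the path has the numbers leaning in its favor: they put C2-N4 ahead, though not by enough on every measure for a firm call.

I leave that there and count the stages. How many does the path have? The forecast that the path would run in one stage holds: the path has a single stage.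

One look remains: the same two breaking bonds past the top of the climb, with the energy beside them. At 75% of the stretch of the path in which the bonds change the electronic energy at B3LYP-D3(BJ)/def2-SVP in the gas phase is 12.7 kcal/mol below the minimum at the reactant end of the path, with C2-N4 at 2.32 Å (bond order 0.10), C6-N1 at 2.27 Å (0.12). At 75% of that stretch the path is not yet at its end: the energy there lies 18.7 kcal/mol above the minimum at the product end of the path. The step has a reaction energy of -31.4 kcal/mol in electronic energy between the minima at the two ends of the path at B3LYP-D3(BJ)/def2-SVP in the gas phase.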